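Groups first, read off the drawing of `[F:9][C:3][F:1].CC(=O)C(C)(C)[C:7]#[CH:4]>>CC(=O)C(C)(C)[C:7]1=[CH:4][C:3]1([F:9])[F:1]`: C3 carries F9 and F1 and nothing else, C4 carries one hydrogen, and C7 carries a quaternary carbon with two methyl groups and an acetyl group on it. As drawn, from left to right, this step is an addition of a singlet carbene to an alkyne (a cyclopropene forms). The carbene is `[F:9][C:3][F:1]`, with C3 two-coordinate and neutral as drawn. The alkyne is `[CH:4]#[C:7]C(C)(C)C(C)=O`, a terminal one, with C4 at the open end and C7 at the substituted end. Its ketone carbonyl stands one carbon away from C7. Both new bonds start from C3: C3-C4 forms to the terminal carbon, and C3-C7 forms to the substituted carbon. C4-C7, a triple bond in the alkyne, is a double bond in the product. The product `CC(=O)C(C)(C)[C:7]1=[CH:4][C:3]1([F:9])[F:1]` holds a new three-membered ring, and C3 now has four bonds, two to fluorine and two within that ring. Gas phase, electronic energies, barriers from the separated molecules; the geometries come from B3LYP-D3(BJ)/def2-SVP. This step's barrier is 3.7 kcal/mol at B3LYP-D3(BJ)/def2-SVP and 7.5 kcal/mol at B3LYP-D3(BJ)/def2-TZVP: it moves by +3.8 kcal/mol. Over 112 steps of the class, computed alike, that change has a median of +2.9 kcal/mol; its middle eight tenths run from +2.1 kcal/mol to +3.5 kcal/mol: this step lies over the upper end of that span. Take what B3LYP-D3(BJ)/def2-SVP gives for the barrier of a next step computed alike, add the class's median, and the result estimates the B3LYP-D3(BJ)/def2-TZVP barrier within an allowance of 0.8 kcal/mol: the sum lay that near in eight of ten or more of the steps counted. By themselves this step's two barriers differ by 3.8 kcal/mol; adding the median gives 6.6 kcal/mol and leaves 0.9 kcal/mol: outside the allowance. This step is itself among the 112 steps counted.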